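In `Cl[C:9]([CH:7]=[C:2]=[O:4])=[O:5].C[Si](C)(C)[C:8]#[CH:10]>>C[Si](C)(C)[c:8]1[o:5][c:9](Cl)[cH:7][c:2](=[O:4])[cH:10]1`, the left-hand molecule carries a chlorine and a carbonyl oxygen, O5, on C9, and C9 is bonded to the ring-to-be carbon C7, a CH that is doubly bonded to the ketene carbon C2 with its oxygen O4. The alkyne has a trimethylsilyl group on C8 and a hydrogen on C10. As drawn, from left to right, this step is a [4+2] cycloaddition of an alpha-oxoketene with an alkyne to a 4H-pyran-4-one. The four atoms O5, C9, C7 and C2 make up the chain that the alkyne bridges, with O5 and C2 as its two ends. Two bonds form: O5-C8 joins the carbonyl oxygen to the silyl-bearing alkyne carbon, and C2-C10 joins the ketene carbon to the alkyne carbon bearing hydrogen. C9-C7 rises to a double bond. O5-C9 drops to a single bond, as does C7-C2. C8-C10 drops from a triple to a double bond. In the six-membered product ring, the chlorine-bearing C9 and the silyl-bearing C8 flank O5, and C2, carrying O4, stands opposite it. Each barrier stands above the separated molecules; nothing was optimised in a solvent model: the gas-phase geometries are kept, and the energy in such a model is computed on them as they are; barriers are told in electronic energy, at B3LYP-D3(BJ)/def2-SVP. From the gas phase to a conductor-like polarizable continuum model of acetonitrile this step's barrier goes from 11.7 kcal/mol to 13.7 kcal/mol: the change of medium shifts the barrier by +2.0 kcal/mol. With 277 steps of this class counted, a median shift of +2.6 kcal/mol is found, and a span of +1.4 kcal/mol to +3.3 kcal/mol for eight of ten; this step is one of the counted; it lies within that span. Where a further step of this class comes in, the barrier in the conductor-like model of acetonitrile is estimated as the one in the gas phase plus 2.6 kcal/mol, the margin being 1.2 kcal/mol (so far does the span reach from its median); the margin takes up the spread of the shift: how near a continuum model comes to a real solvent is another matter. With this step's own numbers the rule reads 11.7 kcal/mol plus 2.6 kcal/mol, or 14.3 kcal/mol; the barrier computed in the conductor-like model of acetonitrile is 13.7 kcal/mol; the gap, 0.6 kcal/mol, lies inside the margin; the barrier in the gas phase, left as it is, lies 2.0 kcal/mol from the value computed in the conductor-like model of acetonitrile. This step's gas-phase barrier is better taken from ωB97M-V/def2-TZVP, which on the same geometries gives 20.4 kcal/mol.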